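`Cl[c:4]1o[cH:7][cH:1][cH:6]1.C1CC1[CH:9]=[O:8]`

As drawn, the atoms that react in the furan carry different groups: C4, one of the two ring carbons bonded to the ring oxygen, bears a chlorine atom, and C7, the other such carbon, bears a hydrogen. Next to them stand the two remaining ring carbons, each with a hydrogen of its own: C6 is bonded to C4, and C1 to C7. This furan, `Cl[c:4]1[cH:6][cH:1][cH:7]o1`, is a five-membered ring with two drawn double bonds, one between C4 and C6 and one between C7 and C1. Its partner is cyclopropanecarbaldehyde, `[O:8]=[CH:9]C1CC1`. The carbonyl carbon, C9, carries a hydrogen and a cyclopropyl group, and the carbonyl oxygen, O8, carries no further group. Chlorine and cyclopropyl therefore each stand directly on a reacting atom.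

Two bonds form in this step: C7-C9 joins the furan to the aldehyde carbon, and C4-O8 joins it to the aldehyde oxygen. In the same step, C1-C6 rises to a double bond, C7-C1 and C6-C4 each drop to a single bond, and C9-O8 drops to a single bond. The atoms C4, C6, C1, C7, C9 and O8 make up a ring of six atoms.

The product, `Cl[C@@:4]12[CH:6]=[CH:1][C@@H:7](O1)[C@@H:9](C1CC1)[O:8]2`, is bicyclic. C4 and C7 are its bridgeheads, linked by three bridges: the furan oxygen by itself, the pair C6 and C1 with their double bond, and the pair C9 and O8. The chlorine stays on C4, which now also carries two oxygens, the furan oxygen and O8. C7 keeps its hydrogen. C9 keeps its hydrogen and its cyclopropyl group, whose three-membered ring is drawn intact, and sits between C7 and O8. The product is drawn with a defined configuration at C4, C7 and C9.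

This reaction's class has a card, which rests on 32 reactions of our own computing; each is, as drawn, a hetero-Diels-Alder reaction of a diene with a heterodienophile, and has a path that joins its two ends; all of them are computed here along the path that takes the exo approach, and pair a furan with an aliphatic aldehyde. A barrier counts from the separated molecules; all energies are electronic, at ωB97M-V/def2-TZVP//B3LYP-D3(BJ)/def2-SVP in the gas phase. Eight of ten barriers of the card lie between 15.7 kcal/mol and 29.3 kcal/mol; the median is 26.4 kcal/mol. With each member left out in turn, the median of the others misses its barrier by 4.7 kcal/mol on the mean and comes within two kcal/mol for 38% of them. Left out in its turn, this reaction is given 26.3 kcal/mol. Computed for this reaction itself, the barrier is 27.0 kcal/mol. That lies inside the span of the card's middle eight tenths. The estimate is 0.7 kcal/mol too low; this miss is smaller than the card's mean error, 4.7 kcal/mol. At the saddle point, for C7-C9 eight of ten of the card's reactions have 1.82 Å to 1.96 Å, the card estimates 1.87 Å, and the calculation gives 1.86 Å; for C4-O8 eight of ten of the card's reactions have 1.90 Å to 2.10 Å, the card estimates 2.01 Å, and the calculation gives 2.01 Å. By how far its bonds have changed, this is a central transition state.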